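In `C[CH:5]=[N+:8]=[N-:7].C/[CH:9]=[CH:2]/C1CCC1>>C[C@H:5]1[N:8]=[N:7][C@H:9](C)[CH:2]1C1CCC1` two bonds have to be made, C5-C2 and N7-C9. C5-N8 drops to a single bond, and C2-C9 drops to a single bond. C5 bears a methyl group and is joined to N8, which stands between C5 and N7. Across the double bond of the alkene, C9 bears a methyl group and C2 bears the cyclobutyl group. The step drawn here, read from left to right, is a 1,3-dipolar cycloaddition of a diazo compound to an alkene.

The saddle point, with the reacting atoms in a ring of five atoms, and the minima on both sides were optimised at B3LYP-D3(BJ)/def2-SVP. Every other level named below is a single point on those structures. How high does the saddle point stand above the two separated molecules? How much energy lies between the two sides of the reaction? And how far do these two numbers differ from level to level?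

The level of the optimisation comes first. For what is to come, the level is B3LYP-D3(BJ)/def2-SVP in the gas phase, the energies are given in electronic energy and a barrier is counted from the separated molecules, unless something else is named. The calculation finds a barrier of 13.7 kcal/mol above the separated molecules, in electronic energy at B3LYP-D3(BJ)/def2-SVP in the gas phase. Between the two sides of the step stands a reaction energy that comes to -34.6 kcal/mol between the separate, relaxed molecules of the two sides, in electronic energy at B3LYP-D3(BJ)/def2-SVP in the gas phase.

How large is the dispersion term in this barrier? At B3LYP-D3(BJ)/def2-SVP, in electronic energy, the D3(BJ) dispersion term lowers the barrier, counted from the separated molecules, by 8.8 kcal/mol.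

What does B3LYP/def2-SVP give on the same structures? This single point yields a barrier of 22.5 kcal/mol above the separated molecules, in electronic energy at B3LYP/def2-SVP//B3LYP-D3(BJ)/def2-SVP in the gas phase. For the two sides of the step it yields a reaction energy that comes to -25.9 kcal/mol between the separate, relaxed molecules of the two sides, in electronic energy at B3LYP/def2-SVP//B3LYP-D3(BJ)/def2-SVP in the gas phase.

The next question concerns the basis set: what comes out at B3LYP/6-31G(d)? Here the saddle point stands at a barrier of 21.2 kcal/mol above the separated molecules, in electronic energy at B3LYP/6-31G(d)//B3LYP-D3(BJ)/def2-SVP in the gas phase. From B3LYP-D3(BJ)/def2-SVP to B3LYP/6-31G(d)//B3LYP-D3(BJ)/def2-SVP the barrier, counted from the separated molecules, rises by 7.5 kcal/mol; both barriers are in electronic energy in the gas phase. The two sides of the step are separated by a reaction energy that comes to -29.4 kcal/mol between the separate, relaxed molecules of the two sides, in electronic energy at B3LYP/6-31G(d)//B3LYP-D3(BJ)/def2-SVP in the gas phase.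

What does M06-2X/6-311+G(d,p) give? This single point returns a barrier of 16.2 kcal/mol above the separated molecules, in electronic energy at M06-2X/6-311+G(d,p)//B3LYP-D3(BJ)/def2-SVP in the gas phase. From B3LYP-D3(BJ)/def2-SVP to M06-2X/6-311+G(d,p)//B3LYP-D3(BJ)/def2-SVP the barrier, counted from the separated molecules, rises by 2.5 kcal/mol; both barriers are in electronic energy in the gas phase. For the step from end to end it returns a reaction energy that comes to -40.7 kcal/mol between the separate, relaxed molecules of the two sides, in electronic energy at M06-2X/6-311+G(d,p)//B3LYP-D3(BJ)/def2-SVP in the gas phase.

And at M06-2X/def2-TZVP? The saddle point now comes out with a barrier of 18.8 kcal/mol above the separated molecules, in electronic energy at M06-2X/def2-TZVP//B3LYP-D3(BJ)/def2-SVP in the gas phase. From B3LYP-D3(BJ)/def2-SVP to M06-2X/def2-TZVP//B3LYP-D3(BJ)/def2-SVP the barrier, counted from the separated molecules, rises by 5.1 kcal/mol; both barriers are in electronic energy in the gas phase. The two sides of the reaction stand apart by a reaction energy that comes to -37.3 kcal/mol between the separate, relaxed molecules of the two sides, in electronic energy at M06-2X/def2-TZVP//B3LYP-D3(BJ)/def2-SVP in the gas phase.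

One level remains open: what does ωB97X-D/def2-SVP give for this saddle point? Its single point gives a barrier of 16.5 kcal/mol above the separated molecules, in electronic energy at ωB97X-D/def2-SVP//B3LYP-D3(BJ)/def2-SVP in the gas phase. From B3LYP-D3(BJ)/def2-SVP to ωB97X-D/def2-SVP//B3LYP-D3(BJ)/def2-SVP the barrier, counted from the separated molecules, rises by 2.8 kcal/mol; both barriers are in electronic energy in the gas phase. For the two sides of the step, the same single points give a reaction energy that comes to -42.8 kcal/mol between the separate, relaxed molecules of the two sides, in electronic energy at ωB97X-D/def2-SVP//B3LYP-D3(BJ)/def2-SVP in the gas phase.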